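`C=[CH:3][C:2](=C)[N:9]=[C:1](C)C`

Before any number is trusted, what has to happen to the atoms? C3-N9 forms and C2-C3 breaks. That is the whole list of bonds made and unmade in `C=[CH:3][C:2](=C)[N:9]=[C:1](C)C>>C=[CH:3][N+:9](=[C:1](C)C)[C-:2]=C`. In the reactant `C=[CH:3][C:2](=C)[N:9]=[C:1](C)C` the atom C2 carries three things: a terminal methylene group, the vinyl group that begins at C3, and the nitrogen N9. N9 in turn is doubly bonded to C1, which holds two methyl groups. In the product `C=[C-:2][N+:9]([CH:3]=C)=[C:1](C)C` the vinyl group stands on nitrogen. N9 is now drawn with a positive formal charge and three carbon neighbours, and C2 is drawn with a negative formal charge, keeping only its methylene group and N9. The vinyl group has thus moved from one atom to its neighbour, and a neutral molecule has become one with two formal charges side by side.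

What must be known next is where the structures come from. The saddle point and the minima on both sides of it were optimised at B3LYP-D3(BJ)/def2-SVP in the gas phase, and every other level named below is a single point on those structures.

What does a barrier mean in what follows? As a convention, barriers are counted from the minimum at the reactant end of the path; unless something else is named they are given in electronic energy, in the gas phase, at B3LYP-D3(BJ)/def2-SVP.

Three questions are then open. What does the dispersion term do to the barrier of this step? What does each of the other levels do to it? And how high does the barrier stand at each level?

The dispersion term comes as the nearest change to the geometry's own level: at B3LYP-D3(BJ)/def2-SVP, in electronic energy, the D3(BJ) dispersion term moves the barrier, counted from the minimum at the reactant end of the path, by 0.4 kcal/mol, which counts as about the same.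

Next the level is exchanged altogether, with the structures kept. According to the calculation, going from B3LYP-D3(BJ)/def2-SVP to M06-2X/def2-TZVP//B3LYP-D3(BJ)/def2-SVP, in electronic energy in the gas phase, raises the barrier, counted from the minimum at the reactant end of the path, by 3.4 kcal/mol.

One further level remains to be asked about in the same way. Here going from B3LYP-D3(BJ)/def2-SVP to ωB97M-V/def2-TZVP//B3LYP-D3(BJ)/def2-SVP, in electronic energy in the gas phase, raises the barrier, counted from the minimum at the reactant end of the path, by 6.9 kcal/mol.

A sceptic does not stop at the shifts and asks for the heights themselves, taken in the same order of levels. For this one saddle point, keeping the structures of the saddle point and of the minima on both sides as B3LYP-D3(BJ)/def2-SVP gave them, the barrier in electronic energy above the minimum at the reactant end of the path in the gas phase is 85.3 kcal/mol at B3LYP-D3(BJ)/def2-SVP, 84.9 kcal/mol at B3LYP/def2-SVP, 88.7 kcal/mol at M06-2X/def2-TZVP and 92.2 kcal/mol at ωB97M-V/def2-TZVP.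

What of the two ends of the path, the neutral reactant and the product with its two formal charges? For the geometry's own level the computed result is a 58.6 kcal/mol reaction energy in electronic energy between the minima at the two ends of the path at B3LYP-D3(BJ)/def2-SVP in the gas phase. With the dispersion term left out, the calculation finds a 59.2 kcal/mol reaction energy in electronic energy between the minima at the two ends of the path at B3LYP/def2-SVP//B3LYP-D3(BJ)/def2-SVP in the gas phase. The next level in the order yields a 60.1 kcal/mol reaction energy in electronic energy between the minima at the two ends of the path at M06-2X/def2-TZVP//B3LYP-D3(BJ)/def2-SVP in the gas phase. The remaining single points come to a 61.5 kcal/mol reaction energy in electronic energy between the minima at the two ends of the path at ωB97M-V/def2-TZVP//B3LYP-D3(BJ)/def2-SVP in the gas phase.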